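`COC(C[C:6]#[CH:3])OC.C[S:4][OH:7]>>COC(C/[CH:6]=[CH:3]/[S@:4](C)=[O:7])OC`

`CC(C)(C)OC[C:6]#[CH:3].C[S:4][OH:7]>>CC(C)(C)OC/[CH:6]=[CH:3]/[S@:4](C)=[O:7]`

Taken from left to right as drawn, the one reaction is a syn addition of a sulfenic acid to an alkyne over five centres, giving the vinyl sulfoxide and so is the other.

One swap separates the two: the dimethoxymethyl member carries a dimethoxymethyl group where the tert-butoxy member carries a tert-butoxy group.

Left-hand side: two molecules. One is a terminal alkyne, with C6 triple-bonded to C3 and a hydrogen on C3. The other is the sulfenic acid, with a methyl on S4, S4 bonded to O7, and H7 on O7.

Right-hand side: one molecule, the vinyl sulfoxide. C6-H7 forms, C3-S4 forms, and O7-H7 breaks. C6-C3 is triple on the left and drawn double on the right. The sulfur-oxygen bond is drawn single on the left and double on the right.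

Now the group. C6 carries a methylene on both sides of each reaction, and the group hangs on that methylene. In the dimethoxymethyl member the attachment point is the carbon bearing the two methoxy groups. In the tert-butoxy member it is the ether oxygen bearing the tert-butyl. Either way the group stands on no atom whose bonds change but on a neighbour of one: the methylene lies between it and C6.

The four numbers rest on the structures optimised at B3LYP-D3(BJ)/def2-SVP; only the level changes; the reaction energies stay electronic and in the gas phase; for both members the reaction energy is taken between the separate, relaxed molecules of the two sides, right-hand side less left-hand side; two reaction energies within 1.0 kcal/mol of each other are too close to call; otherwise the more negative one is named as the lower.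

The dimethoxymethyl member has a reaction energy of -20.6 kcal/mol at B3LYP/def2-SVP, the tert-butoxy member one of -24.1 kcal/mol: the tert-butoxy member is lower in reaction energy by 3.5 kcal/mol.

At B3LYP-D3(BJ)/def2-SVP the dimethoxymethyl member shows a reaction energy of -26.8 kcal/mol, the tert-butoxy member one of -29.0 kcal/mol; the tert-butoxy member's reaction energy is the lower of the two, by 2.2 kcal/mol.

The difference, the tert-butoxy member's reaction energy less the dimethoxymethyl member's, is itself a reaction energy: that of a formal exchange, the tert-butoxy member's reaction run forwards and the dimethoxymethyl member's run backwards.

The dimethoxymethyl member's reaction energy shifts by -6.2 kcal/mol between B3LYP/def2-SVP and B3LYP-D3(BJ)/def2-SVP; the tert-butoxy member's shifts by -4.9 kcal/mol; that takes the difference from -3.5 kcal/mol to -2.2 kcal/mol: a change of 1.3 kcal/mol.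

From 172 reactions of this class 217 pairs were formed and counted: 0.4 kcal/mol is the median size of a difference's change, 6.9 kcal/mol that of a reaction energy's shift; in eight pairs out of ten the change is 0.9 kcal/mol or less; of 141 pairs with a lower member at B3LYP/def2-SVP, that member is still the lower at B3LYP-D3(BJ)/def2-SVP in 129, the other one in none, and the call is too close in 12; this pair is part of that count.

For one more pair from the class, the difference at B3LYP/def2-SVP is kept as the estimate at B3LYP-D3(BJ)/def2-SVP, with 0.9 kcal/mol either way covering eight cases out of ten; the ranking is kept in 129 of 141 ranked pairs; for a single reaction energy the median shift is 6.9 kcal/mol, two times the difference's 0.4 kcal/mol or more; the 0.9 kcal/mol reflects how the differences scatter, not how accurate either level is.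

Carried over unchanged, this pair's difference would be off by 1.3 kcal/mol, outside the 0.9 kcal/mol allowed; the tert-butoxy member stays the lower member, at B3LYP/def2-SVP and at B3LYP-D3(BJ)/def2-SVP.

How often such an estimate holds was counted on some computed cases of the class; for further cases it may hold less often.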